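What can be read off the drawing before any number is asked for? The reactant `C[C:4]1=[CH:6]N[C:1](=O)[N:5](C)C1` is a ring of six atoms. C1 is a carbonyl carbon that sits between two nitrogens: N5, which carries a methyl group, and a ring nitrogen that carries a hydrogen. That second nitrogen is bonded to C6, and C6 is joined by a double bond to C4, which carries a methyl group and a ring methylene that leads back to N5. The product `C[C@@:4]1([C@H:6]2N[C:1]2=O)C[N:5]1C` holds two rings of three atoms each. In one, N5 and C4 share the methylene; in the other, C1 and C6 share the nitrogen with the hydrogen.

Which bonds must change to get there? C1-C6 forms, N5-C4 forms, N5-C1 breaks, and C4-C6 drops to a single bond. The four reacting atoms form a ring of four in the transition state.

What would one expect from the structures alone? The forecaster reasoned that the double bond would reach for the carbonyl carbon while the bond from that carbon to the methylated nitrogen loosened. It reasoned that positive character would then sit on the methyl-bearing carbon, and that the freed nitrogen would swing onto that carbon afterwards. The new carbon-carbon bond was therefore expected to change before the new carbon-nitrogen bond. The forecaster pictured the closure of the nitrogen ring as a distinct second stage of the same crossing. It thought the product should be costly to make, so the transition state was expected to be late. The forecaster judged that the barrier should be very high.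

A sceptic needs conventions before figures. On the energies: unless something else is named, an energy here is an electronic energy at B3LYP-D3(BJ)/def2-SVP in the gas phase, and a barrier is counted from the minimum at the reactant end of the path. On the bonds: by bond order is meant the Wiberg bond order in the IAO basis.

Where do the four atoms stand at the start of the stretch that matters, and what has been paid by then? The calculation gives this answer: 4% into the stretch of the path in which the bonds change, the electronic energy at B3LYP-D3(BJ)/def2-SVP in the gas phase stands at 64.2 kcal/mol above the minimum at the reactant end of the path; C1-C6 is 1.95 Å long (bond order 0.09), N5-C4 is 2.09 Å long (0.02), N5-C1 is 1.45 Å long (1.05).

How high is the summit? The calculation gives a barrier of 114.2 kcal/mol in electronic energy above the minimum at the reactant end of the path at B3LYP-D3(BJ)/def2-SVP in the gas phase. A second functional on the same geometry gives a barrier of 109.3 kcal/mol in electronic energy above the minimum at the reactant end of the path at ωB97M-V/def2-TZVP//B3LYP-D3(BJ)/def2-SVP in the gas phase. On the height: the blind forecast of 75.0 kcal/mol for the barrier in electronic energy above the minimum at the reactant end of the path at B3LYP-D3(BJ)/def2-SVP in the gas phase came out 39.2 kcal/mol too low.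

Where on the way does that summit lie? According to the calculation, the transition state lies at 45% of the stretch of the path in which the bonds change. On the position: the blind forecast that the transition state would be late does not hold: judged by how far the bond changes have come, the transition state is central.

What do the individual bonds show when each is followed on its own? The calculation finds that C1-C6 reaches half of its change at 33% of the stretch of the path in which the bonds change, and that N5-C4 reaches half of its change at 41% of that stretch. For the bond that opens the six-membered ring, N5-C1 reaches half of its change at 53% of that stretch. On the sequence of the two new bonds: the blind forecast that C1-C6 would change before N5-C4 along the path has the numbers leaning in its favour: they put C1-C6 ahead, though not by enough on every measure for a firm call.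

Does the path hold a pause between one set of changes and another? On the shape: the forecast that the path would run in two stages does not hold: the path has a single stage.

What remains to look at is the product end, where the two small rings and the old link from N5 to the carbonyl carbon can be inspected side by side: 97% into the stretch of the path in which the bonds change, the electronic energy at B3LYP-D3(BJ)/def2-SVP in the gas phase stands at 95.4 kcal/mol above the minimum at the reactant end of the path; C1-C6 is 1.48 Å long (bond order 0.90), N5-C4 is 1.46 Å long (0.92), N5-C1 is 2.14 Å long (0.16).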